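The question is which bonds change in the step `O[CH2:1]/[N:5]=[CH:9]\[CH3:2]>>O[CH:1]=[N+:5]=[CH-:9].[CH4:2]` and what barrier the calculation gives for it. C2-H1 has to be made, and C2-C9 and C1-H1 have to be broken, while C1-N5 rises to a double bond. The steps of its class are taken from two public data sets and computed anew: those in which the same pattern of bonds between the same elements forms, breaks and changes in order.

The reactant `[CH3:2]/[CH:9]=[N:5]\[CH2:1]O` is an open-chain imine with no formal charge on any atom. Its carbon-nitrogen chain runs from C1 through N5 and C9 to the methyl carbon C2. C1 is a saturated carbon: it bears a hydroxyl group and two hydrogens, one of which is H1, and it is joined by a single bond to N5. N5 carries no hydrogen and is joined by a double bond to C9. C9 bears one hydrogen and the methyl group, and that methyl group is the whole of what C9 gives up in this step. The hydroxyl oxygen has no bond on the list of changes and stays on C1.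

One molecule becomes two. H1 leaves C1, the methyl group leaves C9, and the two unite as methane, `[CH4:2]`, in which C2 bears four hydrogens, the former H1 among them. The other product is `[CH-:9]=[N+:5]=[CH:1]O`. What is new in it is the double bond from C1 to N5, which gives N5 a double bond on each side and a formal positive charge. C1 keeps the hydroxyl group and one hydrogen, and C9, with its one hydrogen, bears a formal negative charge.

Gas phase, electronic energies, barriers from the minimum at the reactant end of the path; the geometries come from B3LYP-D3(BJ)/def2-SVP. At B3LYP/def2-SVP this step's barrier is 86.6 kcal/mol, at B3LYP-D3(BJ)/def2-SVP 86.5 kcal/mol: a move by -0.1 kcal/mol. Among the 79 steps of its class computed alike the median move is -0.2 kcal/mol; between -0.6 kcal/mol and +0.7 kcal/mol lie eight of ten: this step lies inside that span. Between B3LYP/def2-SVP and B3LYP-D3(BJ)/def2-SVP the class's median move is small, -0.2 kcal/mol: on a next step of this class computed alike it is the allowance that counts: 0.9 kcal/mol around the barrier at B3LYP/def2-SVP with the median added, as in eight of ten or more of these steps. For this step the sum is 86.4 kcal/mol and the barrier at B3LYP-D3(BJ)/def2-SVP 86.5 kcal/mol: 0.1 kcal/mol apart, within the allowance; without the median added the miss is 0.1 kcal/mol; this step is itself among the 79 steps counted. B3LYP-D3(BJ)/def2-SVP puts this step's barrier too low: on the same geometries ωB97M-V/def2-TZVP gives 94.3 kcal/mol.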